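`CCC[C:4]1=[C:3](OC)[CH2:1][N:7]=[N:6][CH2:2]1`

Which groups stand at the reacting atoms? A methoxy group sits on C3 and a propyl group on C4, and these two ring carbons share a double bond. C1 and C2 are methylene carbons, each bound to one ring nitrogen: C1 to N7 and C2 to N6.

What is drawn on the two sides? The reaction is `CCC[C:4]1=[C:3](OC)[CH2:1][N:7]=[N:6][CH2:2]1>>CCC[C:4]([C:3](OC)=[CH2:1])=[CH2:2].[N:7]#[N:6]`. As drawn, from left to right, this step is a retro-Diels-Alder loss of dinitrogen from a 3,6-dihydropyridazine to a diene.

What is the molecule on the left? The left side holds one molecule, `CCC[C:4]1=[C:3](OC)[CH2:1][N:7]=[N:6][CH2:2]1`, a six-membered ring of four carbons and two adjacent nitrogens, N6 and N7, which share a double bond.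

And on the right? Two molecules stand there: the open-chain diene `C=C(CCC)C(=C)OC` and dinitrogen, `N#N`.

Which bonds are gone? C1-N7 and C2-N6 break, two carbon-nitrogen bonds, one on each side of the nitrogen pair. The ring opens at these two places, and N6 and N7 leave as a molecule of their own.

What becomes of the bonds between the atoms that remain joined? C1-C3 rises to a double bond, and C4-C2 rises to a double bond. C3-C4 drops to a single bond. N6-N7 rises to a triple bond.

Where do the methylene carbons end up? C1 and C2 stand as the two methylene ends of the diene.

Geometries, harmonic frequencies and energies are all computed at B3LYP-D3(BJ)/def2-SVP in the gas phase; each reaction energy is the difference between the separate, relaxed molecules of the two sides: what the product side has, less what the reactant side has; the class is one in which one molecule becomes two.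

The correction of this step is -3.5 kcal/mol: its reaction energy is -33.9 kcal/mol in electronic energy and -37.4 kcal/mol with zero-point energy.

Zero-point energy is what vibrations hold even at absolute zero; where one molecule splits, some of its vibrations turn into translation and rotation of the two parts, which takes from the product side's zero-point energy.

For the 8,144 computed steps of whatever class in which one molecule becomes two, the largest with 24 non-hydrogen atoms, around a median of -3.8 kcal/mol, four in five of the corrections lie from -5.0 kcal/mol to -2.4 kcal/mol; a step of an unknown class can go by this: take 3.8 kcal/mol off its electronic reaction energy, give or take 1.4 kcal/mol.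

Among 345 counted steps of this class the median correction is -4.0 kcal/mol; -4.3 kcal/mol to -3.7 kcal/mol holds four in five; this step's own correction lies over that range.

On a further step of the class the estimate of the reaction energy with zero-point energy is its electronic reaction energy less 4.0 kcal/mol, give or take 0.3 kcal/mol, as far as that range reaches from the median; both margins are on the correction between the two kinds of energy, neither on the level's own error.

Worked on this step, the rule by the count of molecules gives -37.7 kcal/mol; computed: -37.4 kcal/mol; 0.3 kcal/mol apart, inside the count's margin of 1.4 kcal/mol.

With the class's median instead, -33.9 kcal/mol less 4.0 kcal/mol makes -37.9 kcal/mol, 0.5 kcal/mol away from the computed -37.4 kcal/mol, outside the class's margin of 0.3 kcal/mol; on this step the rule by the count of molecules is the closer of the two. With the geometries unchanged, a better level, ωB97M-V/def2-TZVP, gives this step an electronic reaction energy of -39.6 kcal/mol.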